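`CC/[N:5]=[C:8](\C)[N:4](C)[C:6](=O)CC(=O)OC`

An ethyl group sits on N5, a methyl group on N4 and another methyl group on C8 in the reaction `CC/[N:5]=[C:8](\C)[N:4](C)[C:6](=O)CC(=O)OC>>CC[N:5](/[C:8](C)=[N:4]/C)[C:6](=O)CC(=O)OC`. As drawn, from left to right, this step is a 1,3-shift of an acyl group between the two nitrogens of an amidine. Reactant and product are neutral, open-chain isomers, and neither nitrogen bears a hydrogen atom. In the reactant, C8 stands between the two nitrogens and carries its methyl group. N5 has two neighbours: the methylene carbon of the ethyl group, by a single bond, and C8, by a double bond. N4 has three neighbours, all by single bonds: its methyl group, C8 and the carbonyl carbon C6. C6 bears a carbonyl oxygen and a methylene group, and that methylene group is joined to the carbonyl carbon of a methyl ester. The acyl group on N4 holds two carbonyl groups separated by one methylene group, and C6 is the carbonyl carbon bonded to nitrogen. The ester group takes part in none of the bond changes. The chain N4, C8, N5 has C6 at one end in the reactant and at the other end in the product. The methyl group on N4, the methyl group on C8 and the ethyl group on N5 stay on their atoms. Four bonds change. C6-N5 forms and C6-N4 breaks. N4-C8 rises to a double bond, and C8-N5 drops to a single bond. The product has N5 bonded by single bonds to its ethyl group, C8 and C6, and N4 bears its methyl group and a double bond to C8. Electronic energies in the gas phase, barriers from the reactant at its lowest located minimum; both levels on geometries from B3LYP-D3(BJ)/def2-SVP. From B3LYP-D3(BJ)/def2-SVP to ωB97M-V/def2-TZVP this step's barrier goes from 26.9 kcal/mol to 28.2 kcal/mol: by +1.3 kcal/mol. For that change the class's median is +1.4 kcal/mol over 51 steps computed alike; eight of ten lie between +0.8 kcal/mol and +2.0 kcal/mol; this step lies inside that span. What to allow for on a next step of this class computed alike: 0.6 kcal/mol around the barrier at B3LYP-D3(BJ)/def2-SVP with the class's median added, as in eight of ten or more of these steps. This step's own sum, 28.3 kcal/mol, misses its barrier at ωB97M-V/def2-TZVP by 0.1 kcal/mol: within the allowance; without the median added the miss is 1.3 kcal/mol; this step is itself among the 51 steps counted.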